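In `COC[C@H:7]1[CH2:8][C@H:9]2[CH:5]=[CH:3][C@@H:6]1[CH:11]=[CH:4]2>>COC[CH:7]=[CH2:8].[cH:9]1[cH:5][cH:3][cH:6][cH:11][cH:4]1`, a methoxymethyl group sits on C7, with a methylene carbon between its oxygen and C7.

As drawn, from left to right, this step is a retro-Diels-Alder loss of an alkene from a bicyclooctadiene to an arene.

In the reactant, C9 and C6 are the two bridgehead carbons, each bearing one hydrogen. Three bridges link them: C5-C3, C11-C4 and C7-C8. C8 is a methylene carbon bonded to C9, and C7 is bonded to C6 and carries one hydrogen beside the methoxymethyl group. Two bonds break, C9-C8 and C6-C7. C7-C8 rises to a double bond, giving methyl allyl ether, `[CH2:8]=[CH:7]COC`, with C8 as its terminal methylene carbon. The other six labelled carbons make up benzene, `[cH:9]1[cH:5][cH:3][cH:6][cH:11][cH:4]1`, whose ring runs C9, C5, C3, C6, C11, C4. C9-C5, C9-C4, C3-C6 and C6-C11, drawn single in the reactant, gain double-bond character. C5-C3 and C11-C4 are drawn double in the reactant, whereas all six ring bonds of benzene are drawn alike. The reactant's stereocentres at C7, C9 and C6 are absent from both products.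

A solvent model enters by single points alone, on the geometries optimised in the gas phase; the level is B3LYP-D3(BJ)/def2-SVP throughout, and the kind of energy is electronic; a barrier is counted from the reactant at its lowest located minimum. This step's barrier stands at 30.0 kcal/mol in the gas phase and at 29.5 kcal/mol in a conductor-like polarizable continuum model of toluene: the change of medium shifts the barrier by -0.5 kcal/mol. Taking the 158 counted steps of the class together, the median of the shifts is -0.4 kcal/mol, and -0.6 kcal/mol to -0.1 kcal/mol is the span of eight in ten; this step is one of the counted; it lies within that span. With a further step of the class in view, take 0.4 kcal/mol off its barrier in the gas phase to estimate the one in the conductor-like model of toluene; the margin on that is 0.3 kcal/mol, the span's greatest distance from the median; such a margin leaves the continuum model's own error aside; with 0.3 kcal/mol of margin on 0.4 kcal/mol, eight cases of ten share the sign of the shift, while its size runs from -0.6 kcal/mol to -0.1 kcal/mol. For the step at hand, 30.0 kcal/mol less 0.4 kcal/mol gives 29.6 kcal/mol, while the conductor-like model of toluene gives 29.5 kcal/mol, so that 0.1 kcal/mol lies between the two, inside the margin; without the 0.4 kcal/mol of the rule the gap is 0.5 kcal/mol.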